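The question is how high the barrier of the step `C1CC1[SiH2:7][CH2:9][C:8]#[N:1]>>C1CC1[SiH2:7][N:1]=[C:8]=[CH2:9]` stands, how long the two changing bonds to silicon are at the transition state, and where along the path that state lies. The step drawn here, read from left to right, is a 1,3 shift of silicon from carbon to nitrogen in alpha-silyl nitriles.

The forecaster could see the two structures, the bonds that change, the level and the medium; it could see no number of the calculation. In the reactant, Si7 carries two hydrogens and a cyclopropyl ring and is bonded to C9, a methylene carbon. C9 is bonded to C8, the carbon of the cyano group, and C8 is bonded to N1 by a triple bond. In the product, Si7 sits on N1, and the chain N1, C8, C9 is drawn with two double bonds that meet at C8. The three atoms C9, C8 and N1 thus form a chain, and Si7 has to pass from one end of it to the other. Si7-N1 forms and Si7-C9 breaks in the same step. C9-C8 rises to a double bond, and C8-N1, triple in the drawing of the reactant, is double in the drawing of the product.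

The forecaster pictured silicon bridging C9 and N1 at the saddle point. It reasoned that silicon could expand its coordination, and it mistakenly supposed that the nitrogen lone pair, which in a nitrile points outward along the axis of the triple bond, would point toward the silicon as it came near. The forecaster expected this to keep a bridged state from being prohibitive. It argued that the tight cyclic geometry would cost energy and that the carbon-silicon bond to be broken was a fairly strong one. It expected a further cost from the cyano carbon, which would have to give up its linear form while C9 carried some negative character. The forecaster concluded that these costs would outweigh the help from silicon. For the saddle point it expected the breaking bond Si7-C9 to be stretched well beyond its normal length, and the forming bond Si7-N1 to be a little longer than a normal single bond. The forecaster reasoned that a step close to thermoneutral, with the product a little less stable than the reactant, should have its saddle point roughly midway between the two ends.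

Now the calculation. Here energies are given in electronic energy at B3LYP-D3(BJ)/def2-TZVP//B3LYP-D3(BJ)/def2-SVP in the gas phase and a barrier is counted from the minimum at the reactant end of the path, unless something else is named. For the two ends of the path the calculation gives a reaction energy of 6.5 kcal/mol between the minima at the two ends of the path, in electronic energy at B3LYP-D3(BJ)/def2-TZVP//B3LYP-D3(BJ)/def2-SVP in the gas phase. The climb comes out as a 50.9 kcal/mol barrier above the minimum at the reactant end of the path, in electronic energy at B3LYP-D3(BJ)/def2-TZVP//B3LYP-D3(BJ)/def2-SVP in the gas phase. The blind forecast of 36.0 kcal/mol for the barrier in electronic energy above the minimum at the reactant end of the path at B3LYP-D3(BJ)/def2-TZVP//B3LYP-D3(BJ)/def2-SVP in the gas phase was 14.9 kcal/mol too low.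

The saddle point of this step has a single imaginary frequency of 416i cm-1, and the path has a single stage. The breaking bond has an Si7-C9 distance of 1.92 Å at the reactant end of the path, and the saddle point shows an Si7-C9 distance of 2.37 Å at the transition state. The forecast of 2.25 Å for Si7-C9 was 0.12 Å too short, which counts as a hit. The new bond has an Si7-N1 distance of 1.76 Å at the product end of the path, and the saddle point shows an Si7-N1 distance of 2.26 Å at the transition state. The forecast of 2.05 Å for Si7-N1 was 0.21 Å too short.

How far have the bonds come at that point? In what follows, the bond orders are of Wiberg's kind, in the IAO basis and the charges are IAO charges, at B3LYP-D3(BJ)/def2-SVP. The two bonds to silicon show an Si7-N1 bond order of 0.23 at the transition state and an Si7-C9 bond order of 0.26. The chain itself shows a C9-C8 bond order of 1.30 and a C8-N1 bond order of 2.35. Silicon carries 0.82 e on Si7 at the reactant end of the path and 0.98 e on Si7 at the transition state. Nitrogen carries -0.25 e on N1 at the reactant end of the path and -0.35 e on N1 at the transition state. Si7-N1 stands at 25% of its change in bond order, and Si7-C9 stands at 72% of its change in bond order. On average the two forming and breaking bonds stand at 48% of their change in bond order, and the calculation puts a synchronicity of 0.52 at the transition state beside that figure. On the position of the saddle point, the blind forecast that the transition state would be central holds: the saddle point is central.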